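Notes on `CCOC(=O)C(C)(C)[C:5]#[CH:3].C[S:2][OH:9]>>CCOC(=O)C(C)(C)[C:5](=[CH2:3])[S@:2](C)=[O:9]`. Bonds to make and break: C3-H9 forms, C5-S2 forms, O9-H9 breaks. The step drawn here, read from left to right, is a syn addition of a sulfenic acid to an alkyne over five centres, giving the vinyl sulfoxide. Partner A is `[CH:3]#[C:5]C(C)(C)C(=O)OCC`, which bears C3 and C5, and partner B is `C[S:2][OH:9]`, which bears S2, H9 and O9.

Reading the drawing. C3 is the terminal alkyne carbon and carries one hydrogen of its own. C5 is the internal alkyne carbon; its other neighbour is a carbon bearing two methyl groups and the ethyl ester group. S2 holds a methyl group and O9, and O9 holds H9. In the product the former H9 sits on C3, which makes C3 a methylene end; S2 sits on C5; O9 stays on S2, and the sulfur is drawn as a stereocentre. C3-C5 is drawn triple on the left and double on the right, and S2-O9 is drawn single on the left and double on the right.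

Open questions for later me. Does H9 travel from O9 to C3 in one motion? How far has each bond come at the saddle point? Which partner gives electrons? What does it cost to bend each partner into shape? How high is the climb, and where does the step end?

Geometry comes next. The optimised saddle point has C3-H9 at 1.46 Å and C5-S2 at 2.39 Å and O9-H9 at 1.15 Å at the transition state, and it carries a single imaginary frequency of 791i cm-1. For scale, the two ends of the path carry an O9-H9 distance of 0.98 Å at the reactant end of the path, a C3-H9 distance of 1.10 Å at the product end of the path and a C5-S2 distance of 1.85 Å. What moves in that imaginary mode? C3-H9 makes up 55% of the stretching of the three forming and breaking bonds in the imaginary mode, and O9-H9 makes up 43% of the stretching of the three forming and breaking bonds in the imaginary mode. On the sulfur side, C5-S2 makes up 2% of the stretching of the three forming and breaking bonds in the imaginary mode.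

Now the progress of each bond. By bond order is meant the Wiberg bond order in the IAO basis, by charge the IAO charge, at B3LYP-D3(BJ)/def2-SVP. Bond by bond, C3-H9 has covered 37% of the way to its product bond order at the transition state, C5-S2 has covered 45% of the way to its product bond order, and O9-H9 has covered 37% of the way to its product bond order. The alkyne carbons show a C3-C5 bond order of 2.35. On average the three forming and breaking bonds stand at 40% of their change in bond order, and this is an early transition state. Along the path the bonds change in one stage, and along the path O9-H9 and C3-H9 change together. For the migrating hydrogen, O9-H9 and C3-H9 are about equally far along at the transition state.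

On the electron question, partner B has given up 0.16 e of charge at the transition state, and partner A has taken up 0.16 e of charge at the transition state. The frontier orbitals give a second view of the same question: the gap from the HOMO of partner A to the LUMO of partner B at B3LYP-D3(BJ)/def2-SVP, 7.1 eV, is larger than the gap from the HOMO of partner B to the LUMO of partner A at B3LYP-D3(BJ)/def2-SVP, 6.1 eV.

Energies from here on. Convention for everything below: unless the sentence names something else, read every energy as electronic energy at ωB97M-V/def2-TZVP on geometries from B3LYP-D3(BJ)/def2-SVP in the gas phase and every barrier as measured from the complex of the two partners. For the climb, the calculation gives an 18.6 kcal/mol barrier in electronic energy above the complex of the two partners at ωB97M-V/def2-TZVP//B3LYP-D3(BJ)/def2-SVP in the gas phase.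

Then the cost of bending. The electronic distortion energy of partner A at B3LYP-D3(BJ)/def2-SVP in the gas phase, 20.8 kcal/mol, is larger than that of partner B, 17.5 kcal/mol. Against this stands an electronic interaction energy of -34.4 kcal/mol between the two distorted partners at the transition state at B3LYP-D3(BJ)/def2-SVP in the gas phase. The 20.8 kcal/mol of electronic energy to distort partner A, the 17.5 kcal/mol of electronic energy to distort partner B and the electronic interaction energy of -34.4 kcal/mol between them add up to the barrier of 3.9 kcal/mol in electronic energy above the separated molecules at B3LYP-D3(BJ)/def2-SVP in the gas phase.

The step closes with a -23.1 kcal/mol reaction energy in electronic energy between the minima at the two ends of the path at ωB97M-V/def2-TZVP//B3LYP-D3(BJ)/def2-SVP in the gas phase.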